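The reaction `COC(=O)[CH:5]=[N+:7]=[N-:3].CN(C)[CH:8]=[CH2:4]>>COC(=O)[C@H:5]1[N:7]=[N:3][C@H:8](N(C)C)[CH2:4]1` requires two new bonds, C5-C4 and N3-C8. In the same step C5-N7 drops to a single bond and C4-C8 drops to a single bond. N7-N3 is drawn double in `COC(=O)C=[N+]=[N-]` and double in `COC(=O)[C@@H]1C[C@@H](N(C)C)N=N1`, so the drawn structures show no change there.

Two molecules stand on the left. In `COC(=O)[CH:5]=[N+:7]=[N-:3]`, C5 carries a methyl ester group and one hydrogen and is the carbon of the diazo unit, with a formal positive charge on N7 and a formal negative charge on the terminal N3. In `[CH2:4]=[CH:8]N(C)C`, a carbon-carbon double bond joins C8 and C4: C8 carries the dimethylamino group and one hydrogen, and C4 is a methylene end.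

Reading across the arrow, the new bond C5-C4 links the ester-bearing carbon to the methylene end, and the new bond N3-C8 links the terminal nitrogen to the carbon with the dimethylamino group. Every atom of both reactants stays in the product. The drawn product has a five-membered ring of C5, N7, N3, C8 and C4, with C4 as the methylene between the two substituted carbons. The ester group stands on the ring carbon bonded to N7, and the dimethylamino group on the ring carbon bonded to N3. N7 and N3 stand side by side in the ring, and the drawing of the product bears no formal charges. C5 and C8 each hold one hydrogen and are drawn with a defined configuration.

At the saddle point of this step the reacting atoms form a ring of five atoms, and the ester carbonyl group is turned s-trans to the reacting C5-N7 double bond. What the drawing leaves open is the height of the barrier.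

Energies are electronic, at B3LYP-D3(BJ)/def2-SVP; the barrier is counted from the complex of the two partners; each number in a solvent rests on single points at the gas-phase geometries and is set against the gas phase; 0.5 kcal/mol or less counts as about the same. The calculation finds for this step a barrier of 25.0 kcal/mol in the gas phase. Acetonitrile lowers the barrier by 0.1 kcal/mol in the conductor-like model and lowers it by 0.7 kcal/mol in SMD: the first counts as about the same as in the gas phase. Toluene lowers the barrier by 0.1 kcal/mol in the conductor-like model and lowers it by 0.7 kcal/mol in SMD: the first counts as about the same as in the gas phase. In the conductor-like model the barrier comes out about the same in acetonitrile and in toluene: 0.0 kcal/mol apart. The ester group on C5 and the dimethylamino group on C8 stay intact through the step, and none of their own bonds stand among those that change. By charge is meant the IAO charge. The labelled atoms are C5, N7 and N3 of the diazo unit and C8 and C4 of the vinyl unit: at them C5-C4 and N3-C8 form, C5-N7 and C4-C8 drop to single bonds, and N7-N3 is drawn double on both sides. Signs aside, the labelled atoms bear 0.32 e less charge at the transition state than at the reactant end of the path. In every 100 steps computed alike whose labelled atoms bear over 0.10 e less charge, signs aside, at the transition state, acetonitrile in the conductor-like model lowers the barrier in 31, raises it in 33 and leaves it about the same in 36: this step belongs to the 36 with about the same barrier; in SMD acetonitrile lowers this step's barrier.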